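The ring of `COC(=O)C[C:7]1=[CH:9][C@H:2](C)[O:3][C:6](=O)[CH2:4]1` holds six atoms: C7, C9, C2, O3, C6 and C4. C2 carries a methyl group and a hydrogen and is bonded to the ring oxygen O3. C6 is the carbonyl carbon of the ring ester, bonded to O3 and to C4. C4 is a methylene group joined to C7. C7 is double-bonded to C9 and carries a side chain, a methylene group attached to a methyl ester group.

The reaction is drawn as `COC(=O)C[C:7]1=[CH:9][C@H:2](C)[O:3][C:6](=O)[CH2:4]1>>COC(=O)C[C:7](/[CH:9]=[CH:2]\C)=[CH2:4].O=[C:6]=[O:3]`. Read from the drawing, C4-C6 and C2-O3 break, and C6 and O3 leave the ring as part of carbon dioxide. C4-C7 and C9-C2 rise to double bonds, C7-C9 drops to a single bond, and O3-C6 gains double-bond character. The step drawn here, read from left to right, is a retro-hetero-Diels-Alder loss of carbon dioxide from a 3,6-dihydro-2-pyranone to a diene.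

The saddle point of this step and the minima on both sides were optimised at B3LYP-D3(BJ)/def2-SVP, and every other level here is a single point on those geometries. How high is the barrier at each level? How far does each figure lie from the one at the level of the geometry? And what does the reaction energy come to at each level? Energies are given in electronic energy at B3LYP-D3(BJ)/def2-SVP in the gas phase, unless something else is named, and a barrier is counted from the reactant at its lowest located minimum.

The single points fall into two sets: three share a functional and differ in basis set, and two share a basis set and differ in functional. What does each single point do to the barrier of this step?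

For the first of the three that share a functional, in electronic energy in the gas phase, the change from B3LYP-D3(BJ)/def2-SVP to M06-2X/6-31G(d)//B3LYP-D3(BJ)/def2-SVP raises the barrier, counted from the reactant at its lowest located minimum, by 10.3 kcal/mol. For the second, in electronic energy in the gas phase, the change from B3LYP-D3(BJ)/def2-SVP to M06-2X/6-311+G(d,p)//B3LYP-D3(BJ)/def2-SVP raises the barrier, counted from the reactant at its lowest located minimum, by 7.5 kcal/mol. For the third, in electronic energy in the gas phase, the change from B3LYP-D3(BJ)/def2-SVP to M06-2X/def2-TZVP//B3LYP-D3(BJ)/def2-SVP raises the barrier, counted from the reactant at its lowest located minimum, by 8.9 kcal/mol. The pair that share a basis set comes next. For the first of the pair, in electronic energy in the gas phase, the change from B3LYP-D3(BJ)/def2-SVP to PBE0-D3(BJ)/def2-TZVP//B3LYP-D3(BJ)/def2-SVP raises the barrier, counted from the reactant at its lowest located minimum, by 4.6 kcal/mol. For the second, in electronic energy in the gas phase, the change from B3LYP-D3(BJ)/def2-SVP to ωB97X-D/def2-TZVP//B3LYP-D3(BJ)/def2-SVP raises the barrier, counted from the reactant at its lowest located minimum, by 6.4 kcal/mol.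

What, then, are the barriers themselves? The step starts from a barrier of 40.5 kcal/mol in electronic energy above the reactant at its lowest located minimum at B3LYP-D3(BJ)/def2-SVP in the gas phase. The single points, in the same sequence, begin with a barrier of 50.8 kcal/mol in electronic energy above the reactant at its lowest located minimum at M06-2X/6-31G(d)//B3LYP-D3(BJ)/def2-SVP in the gas phase. Next comes a barrier of 48.0 kcal/mol in electronic energy above the reactant at its lowest located minimum at M06-2X/6-311+G(d,p)//B3LYP-D3(BJ)/def2-SVP in the gas phase. The third entry is a barrier of 49.4 kcal/mol in electronic energy above the reactant at its lowest located minimum at M06-2X/def2-TZVP//B3LYP-D3(BJ)/def2-SVP in the gas phase. The pair then gives a barrier of 45.1 kcal/mol in electronic energy above the reactant at its lowest located minimum at PBE0-D3(BJ)/def2-TZVP//B3LYP-D3(BJ)/def2-SVP in the gas phase. The series closes with a barrier of 46.9 kcal/mol in electronic energy above the reactant at its lowest located minimum at ωB97X-D/def2-TZVP//B3LYP-D3(BJ)/def2-SVP in the gas phase.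

Now the two sides of the reaction: `COC(=O)CC1=C[C@H](C)OC(=O)C1` on the left, `C=C(/C=C\C)CC(=O)OC` and `O=C=O` on the right. The calculation returns a reaction energy in electronic energy between the separate, relaxed molecules of the two sides at B3LYP-D3(BJ)/def2-SVP in the gas phase that comes to 7.8 kcal/mol. The single points, in the same sequence, begin with a reaction energy in electronic energy between the separate, relaxed molecules of the two sides at M06-2X/6-31G(d)//B3LYP-D3(BJ)/def2-SVP in the gas phase that comes to 14.1 kcal/mol. Next comes a reaction energy in electronic energy between the separate, relaxed molecules of the two sides at M06-2X/6-311+G(d,p)//B3LYP-D3(BJ)/def2-SVP in the gas phase that comes to 8.9 kcal/mol. The third entry is a reaction energy in electronic energy between the separate, relaxed molecules of the two sides at M06-2X/def2-TZVP//B3LYP-D3(BJ)/def2-SVP in the gas phase that comes to 8.3 kcal/mol. The pair then gives a reaction energy in electronic energy between the separate, relaxed molecules of the two sides at PBE0-D3(BJ)/def2-TZVP//B3LYP-D3(BJ)/def2-SVP in the gas phase that comes to 10.8 kcal/mol. The series closes with a reaction energy in electronic energy between the separate, relaxed molecules of the two sides at ωB97X-D/def2-TZVP//B3LYP-D3(BJ)/def2-SVP in the gas phase that comes to 6.4 kcal/mol.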